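`CC(=O)c1ccc([CH2:5][C:6](=[O:9])[N-:7][Br:2])cc1`

What number should I quote as the barrier of this step, and from where is it counted?

Let's begin with the drawing. N7 carries the negative charge and a bromine, Br2. N7 sits on the carbonyl carbon C6, which bears O9. C6 is also bonded to the methylene carbon C5, and C5 stands on a benzene ring with an acetyl group in the para position. Here is the reaction as drawn: `CC(=O)c1ccc([CH2:5][C:6](=[O:9])[N-:7][Br:2])cc1>>CC(=O)c1ccc([CH2:5][N:7]=[C:6]=[O:9])cc1.[Br-:2]`.

The step drawn here, read from left to right, is a Hofmann rearrangement of an N-haloamide anion to an isocyanate and a halide ion.

Compare the two sides and you can read off the changes: C5-N7 forms, C5-C6 breaks and N7-Br2 breaks, while C6-N7 rises to a double bond.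

Before any number, consider what one would expect from the structures alone. The forecaster pictured the migrating benzylic carbon C5 as carrying partial positive character at the saddle point. It reasoned that the adjacent ring would stabilize that character. It reasoned that the para acetyl group should weaken this help and raise the barrier a little. The forecaster mistakenly thought that one carbon lay between ring and migrating centre and would damp that effect, though C5 is in fact bonded directly to the ring. It expected the medium to stabilize the developing bromide charge. For the overall energy, the forecaster reasoned that the cost of breaking C5-C6 and N7-Br2 would be repaid by the new C5-N7 bond and the isocyanate. It expected strong solvation of the free bromide ion to add to that repayment. It expected the step to be clearly downhill.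

Now for the numbers, and the ground rules come with them: the level is ωB97M-V/def2-TZVP//B3LYP-D3(BJ)/ma-def2-SVP (with p functions on hydrogen) in a conductor-like polarizable continuum model of water and the energies are given in electronic energy, unless something else is named; a barrier is counted from the reactant at its lowest located minimum; the geometries were optimised in that medium too. For this saddle point the calculation finds a 19.8 kcal/mol barrier in electronic energy above the reactant at its lowest located minimum at ωB97M-V/def2-TZVP//B3LYP-D3(BJ)/ma-def2-SVP (with p functions on hydrogen) in a conductor-like polarizable continuum model of water. On the height of the saddle point, the blind forecast of 24.0 kcal/mol for the barrier in electronic energy above the reactant at its lowest located minimum at ωB97M-V/def2-TZVP//B3LYP-D3(BJ)/ma-def2-SVP (with p functions on hydrogen) in a conductor-like polarizable continuum model of water lies 4.2 kcal/mol over the calculated value.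

So where does the count begin? The path offers a starting point of its own. From there the climb comes out as a 19.8 kcal/mol barrier in electronic energy above the minimum at the reactant end of the path at ωB97M-V/def2-TZVP//B3LYP-D3(BJ)/ma-def2-SVP (with p functions on hydrogen) in a conductor-like polarizable continuum model of water.

Now let's turn to the method, which is the next thing to vary. With the saddle point and the minima on both sides kept as optimised at B3LYP-D3(BJ)/ma-def2-SVP (with p functions on hydrogen), the barrier in electronic energy above the reactant at its lowest located minimum in a conductor-like polarizable continuum model of water comes to 15.5 kcal/mol at B3LYP-D3(BJ)/ma-def2-SVP (with p functions on hydrogen), 13.9 kcal/mol at B3LYP-D3(BJ)/def2-TZVP, 19.4 kcal/mol at ωB97X-D/def2-TZVP and 19.8 kcal/mol at ωB97M-V/def2-TZVP.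

Last, where does the step lead? The step ends on a reaction energy in electronic energy between the minima at the two ends of the path at ωB97M-V/def2-TZVP//B3LYP-D3(BJ)/ma-def2-SVP (with p functions on hydrogen) in a conductor-like polarizable continuum model of water that comes to -37.7 kcal/mol. Beside it stands a reaction energy in electronic energy between the minima at the two ends of the path at B3LYP-D3(BJ)/ma-def2-SVP (with p functions on hydrogen) in a conductor-like polarizable continuum model of water that comes to -39.9 kcal/mol. Next comes a reaction energy in electronic energy between the separate, relaxed molecules of the two sides at ωB97M-V/def2-TZVP//B3LYP-D3(BJ)/ma-def2-SVP (with p functions on hydrogen) in a conductor-like polarizable continuum model of water that comes to -34.5 kcal/mol. The blind forecast of -36.0 kcal/mol for the reaction energy in electronic energy between the separate, relaxed molecules of the two sides at ωB97M-V/def2-TZVP//B3LYP-D3(BJ)/ma-def2-SVP (with p functions on hydrogen) in a conductor-like polarizable continuum model of water lies 1.5 kcal/mol under the calculated value and counts as a hit.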